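The reactant `N/[CH:8]=[CH:5]\C[C:1](=O)[NH2:7]` carries two nitrogen functions at opposite ends of a short carbon chain. C8 bears an amino group and is joined by a double bond to C5. One methylene group separates C5 from the carbonyl carbon C1, and C1 holds the carbonyl oxygen and the primary amide nitrogen N7. In the product `N[CH:8]([CH:5]1C[C:1]1=O)[NH2:7]` the chain has closed to a small ketone ring made of C5, the methylene carbon and C1, and C8 stands outside that ring with two amino groups on it. Reading one structure against the other, C1-C5 forms, N7-C8 forms and C1-N7 breaks, while C8-C5 drops to a single bond. The reacting atoms C1, C5, C8 and N7 make up a ring of four atoms at the transition state.

What would one expect from these structures alone? The forecaster reasoned that the amino group on C8 should make C5 the attacking carbon and that C1 should be its target. It expected the ring closure to come first, since the departure of N7 should become reasonable only once C1 had turned tetrahedral. The nitrogen would then cross over to C8, which the forecaster pictured as carrying positive character by then. The forecaster concluded that the path should show two distinguishable stages through one saddle point. It also argued that the product should lie high in energy and that the ring should be almost closed at the saddle point, so the transition state should come late. For the height of the barrier, the forecaster thought of three costs: the loss of the amide carbon-nitrogen bond, the closing of a small ring and a cationic centre with no solvent around it.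

Two conventions are needed for following the path. For the energies, the level is B3LYP-D3(BJ)/def2-SVP in the gas phase and the energies are given in electronic energy, unless something else is named; a barrier is counted from the minimum at the reactant end of the path. For the bonds, charges are IAO charges and bond orders are Wiberg bond orders in the IAO basis.

The place to look at is the top of the path, where the question is how the two new bonds and the departing nitrogen stand relative to one another. The calculation finds that 44% into the stretch of the path in which the bonds change, the electronic energy at B3LYP-D3(BJ)/def2-SVP in the gas phase stands at 75.5 kcal/mol above the minimum at the reactant end of the path; C1-C5 is 2.07 Å long (bond order 0.33), N7-C8 is 1.69 Å long (0.68), C1-N7 is 1.55 Å long (0.80). This point is the saddle itself: the transition state comes at 44% of the stretch of the path in which the bonds change. On the position: the blind forecast that the transition state would be late does not hold: judged by how far the bond changes have come, the transition state is central.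

How do the bond changes line up over the whole stretch? According to the calculation, N7-C8 reaches half of its change at 38% of the stretch of the path in which the bonds change, and C1-C5 reaches half of its change at 57% of that stretch. For the bond that is given up, C1-N7 reaches half of its change at 67% of that stretch. On the sequence: the blind forecast that C1-C5 would change before N7-C8 along the path does not hold: along the path N7-C8 changes before C1-C5. On the form of the path: the forecast that the path would run in two stages holds: the path runs in two stages through a single transition state, with no minimum between them.

Beyond the saddle point the thing to watch is the nitrogen N7 and its remaining tie to C1. Toward the product end the calculation shows that 99% into the stretch of the path in which the bonds change, the electronic energy at B3LYP-D3(BJ)/def2-SVP in the gas phase stands at 55.8 kcal/mol above the minimum at the reactant end of the path; C1-C5 is 1.51 Å long (bond order 0.91), N7-C8 is 1.49 Å long (0.95), C1-N7 is 2.28 Å long (0.10).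

There remains the height of the climb. The calculation gives a 75.5 kcal/mol barrier in electronic energy above the minimum at the reactant end of the path at B3LYP-D3(BJ)/def2-SVP in the gas phase. Single-point energies on the same geometries give a 76.0 kcal/mol barrier in electronic energy above the minimum at the reactant end of the path at ωB97M-V/def2-TZVP//B3LYP-D3(BJ)/def2-SVP in the gas phase. On the height: the blind forecast of 55.0 kcal/mol for the barrier in electronic energy above the minimum at the reactant end of the path at B3LYP-D3(BJ)/def2-SVP in the gas phase came out 20.5 kcal/mol too low.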